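Question: for the step `N[CH:7](NN[CH:6]=[O:1])[OH:3]>>N[C:7](NN[CH2:6][OH:1])=[O:3]`, what did a forecast made from the structures alone say about the barrier, the two forming bonds and the position of the transition state, and what does the calculation give?

The forecaster pictured a double hydrogen transfer inside one molecule. It reasoned that H7 would move as a hydride-like hydrogen from one carbon to the other, while H3 would move as a proton between the two oxygens. The forecaster held that charge would build up only weakly this way.

What the drawn structures show is this. In the reactant `N[CH:7]([OH:3])NN[CH:6]=[O:1]`, C7 carries H7 and the hydroxyl oxygen O3, which bears H3, and C6 is the formyl carbon, doubly bonded to O1. In the product `N[C:7](=[O:3])NN[CH2:6][OH:1]`, the former H7 sits on C6 and the former H3 on O1. Between the two pictures C6-H7 forms, O1-H3 forms, C7-H7 breaks and O3-H3 breaks. C7-O3 rises to a double bond, and C6-O1 drops to a single bond. The reacting atoms make a ring of six at the saddle point.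

On the barrier, the forecaster argued that two hydrogens moving at once through a ringed arrangement should be costly. It reasoned that the carbon-to-carbon transfer would carry the greater part of that cost. On geometry, the forecaster expected H7 to sit roughly in the middle between C7 and C6, with the new bond to C6 still stretched. It thought that H3 would be further advanced toward O1, since proton motion between oxygens should be easy and the developing alkoxide should pull it in. From the expected release of energy and the partly advanced proton, the forecaster concluded that the transition state should be central.

Now the geometry of the saddle point. The calculation gives lengths of 1.40 Å for C6-H7 and 1.36 Å for O1-H3 and 1.51 Å for C7-H7 and 1.10 Å for O3-H3 at the transition state. A word on terms: by bond order is meant the Wiberg bond order in the IAO basis, by charge the IAO charge, at B3LYP-D3(BJ)/def2-SVP on the data set's geometries. For the hydrogen between the carbons, C6-H7 has made 53% of its change in bond order at the transition state, and C7-H7 has made 57% of its change in bond order. For the hydrogen between the oxygens, O1-H3 has made 32% of its change in bond order, and O3-H3 has made 32% of its change in bond order. Setting the two forming bonds side by side, at the transition state, O1-H3 is less advanced than C6-H7. So the forecaster's guess that H3 would be further advanced than H7 does not hold. Over all four, the four forming and breaking bonds have made 44% of their change in bond order on average at the transition state, and the calculation gives a synchronicity of 0.82 at the transition state. The charge on the carbon-bound hydrogen comes out as 0.00 e on H7 at the transition state, that on the oxygen-bound one as 0.33 e on H3.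

Next the energies, and the convention for them: unless something else is named, an energy here is an electronic energy at B3LYP-D3/TZVP in the gas phase, and a barrier is counted from the reactant as the data set optimised it on its own. The energies are the RGD1 data set's own, at B3LYP-D3/TZVP; the set assigned the saddle point to this reaction with a trained classifier and reports no path followed from it at a DFT level; bond orders and charges are ours, at B3LYP-D3(BJ)/def2-SVP on the data set's geometries. The calculation gives a barrier of 54.8 kcal/mol in electronic energy at B3LYP-D3/TZVP in the gas phase (above the reactant as the data set optimised it on its own). For the balance of the two sides it gives a reaction energy of -5.9 kcal/mol in electronic energy at B3LYP-D3/TZVP in the gas phase (between the molecules of the two sides, each as the data set optimised it on its own). For the back reaction it gives a reverse barrier of 60.7 kcal/mol in electronic energy at B3LYP-D3/TZVP in the gas phase (above the product as the data set optimised it on its own).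

The verdicts, item by item. On the height of the barrier: the blind forecast of 35.0 kcal/mol for the barrier in electronic energy at B3LYP-D3/TZVP in the gas phase (above the reactant as the data set optimised it on its own) came out 19.8 kcal/mol too low. On the new bond to carbon: the blind forecast of 1.35 Å for C6-H7 at the transition state came out 0.05 Å too short, which counts as a hit. On the new bond to oxygen: the forecast of 1.15 Å for O1-H3 came out 0.21 Å too short. On the position of the saddle point: the blind forecast that the transition state would be central holds: this is a central transition state.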